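`C[C:1](C)=[O+:4][O-:6].COC(=O)CC[OH:3]>>COC(=O)CC[O:3][C:1](C)(C)[O:4][OH:6]`

`C[C:1](C)=[O+:4][O-:6].Fc1c(F)c(F)c(C[OH:3])c(F)c1F>>C[C:1](C)([O:4][OH:6])[O:3]Cc1c(F)c(F)c(F)c(F)c1F`

Taken from left to right as drawn, the one reaction is an addition of the O-H bond of a single water or alcohol molecule across a carbonyl oxide, computed in the gas phase and so is the other.

One group is swapped between the two: the (methoxycarbonyl)methyl member carries a (methoxycarbonyl)methyl group where the pentafluorophenyl member carries a pentafluorophenyl ring. Left-hand side of each: two separate molecules. One is the same carbonyl oxide in both, with two methyl groups on C1, a double bond C1-O4, a positive formal charge on O4 and a negative one on O6. The other is the alcohol, with H3 on O3: a hydroxy compound whose chain ends in a methyl ester for the (methoxycarbonyl)methyl member, pentafluorobenzyl alcohol for the pentafluorophenyl member. Right-hand side of each: one molecule. Bond changes, identical in both: C1-O3 forms, O6-H3 forms, O3-H3 breaks, and C1-O4 drops to a single bond. Both formal charges are gone. C1 now bears O3 and O4, and the chain from C1 ends in a hydroperoxide, with O4, O6 and H3 in a row. Now the swapped group. It stands further off from the reacting atoms, on either side of the arrow. O3 carries a methylene carbon and the group is attached to that methylene, so one carbon stands between O3 and the group. On the left that methylene belongs to the alcohol; on the right it belongs to the arm joined to C1 through O3.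

In the solvent model no structure is relaxed again: reactants and products stand as optimised in the gas phase; lower means further towards the negative; at 1.0 kcal/mol or less apart, two reaction energies are too close to call; one definition serves both members: right-hand side less left-hand side, taken between the separate, relaxed molecules of the two sides; what is compared throughout is the electronic reaction energy at B3LYP-D3(BJ)/def2-SVP.

For the reaction energy in the gas phase the calculation returns -43.8 kcal/mol for the (methoxycarbonyl)methyl member and -45.0 kcal/mol for the pentafluorophenyl member; the two differ by 1.2 kcal/mol, with the pentafluorophenyl member the lower.

The (methoxycarbonyl)methyl member has a reaction energy of -39.9 kcal/mol in a conductor-like polarizable continuum model of toluene, the pentafluorophenyl member one of -40.9 kcal/mol; the two differ by 1.0 kcal/mol: too close to call.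

The pentafluorophenyl member's reaction energy less the (methoxycarbonyl)methyl member's equals the energy of an exchange on paper, in which the pentafluorophenyl member's reaction runs forwards and the (methoxycarbonyl)methyl member's backwards.

The shifts from the gas phase to the conductor-like model of toluene are +3.9 kcal/mol (the (methoxycarbonyl)methyl member) and +4.1 kcal/mol (the pentafluorophenyl member): the difference goes from -1.2 kcal/mol to -1.0 kcal/mol, a change of 0.2 kcal/mol.

The count for this class covers 132 pairs built from 95 reactions: a pair's difference changes by a median of 0.3 kcal/mol, against 3.6 kcal/mol for a reaction energy alone, both as sizes; in eight pairs out of ten the change is 0.7 kcal/mol or less; 87 pairs can be ranked in the gas phase, and in the conductor-like model of toluene the ranking is unchanged in 81, reversed in none and lost, as too close, in 6; this pair was itself counted.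

For one more pair from the class, the difference in the gas phase is kept as the estimate in the conductor-like model of toluene, with 0.7 kcal/mol either way covering eight cases out of ten; of the 87 ranked pairs the ranking survives in 81; single reaction energies are shifted at least twice as much, 3.6 kcal/mol against 0.3 kcal/mol in the median; whether the continuum model is right in itself, these counts do not say.

Carried over unchanged, this pair's difference would be off by 0.2 kcal/mol, within the 0.7 kcal/mol allowed; the ranking that can be given in the gas phase, with the pentafluorophenyl member lower, is too close to call in the conductor-like model of toluene.

How often such an estimate holds was counted on some computed cases of the class; for further cases it may hold less often.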